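`C[SiH:5](C)[O:2]/[CH:7]=[CH:4]\[CH:1]=[N:6]\c1ccccc1Cl`

N6-Si5 has to be made and O2-Si5 has to be broken in the reaction `C[SiH:5](C)[O:2]/[CH:7]=[CH:4]\[CH:1]=[N:6]\c1ccccc1Cl>>C[SiH:5](C)[N:6](c1ccccc1Cl)/[CH:1]=[CH:4]\[CH:7]=[O:2]`. The step drawn here, read from left to right, is a 1,5-shift of a silyl group from oxygen to nitrogen. The reactant is an open chain with O2 at one end and N6 at the other, and three carbons, C7, C4 and C1, lie between them. Si5 is bonded to O2 and carries two methyl groups and one hydrogen, and these three substituents stay on silicon in the product. O2 is the oxygen of a silyl enol ether: it is singly bonded to C7, and C7 is joined by a double bond to C4. C4 is joined by a single bond to C1, and C1 is joined by a double bond to N6, the nitrogen of an imine. Each of C7, C4 and C1 bears one hydrogen. N6 also bears a phenyl ring with a chlorine atom on the ring carbon next to the one bonded to N6, and this aryl group stays on N6 in the step. Along the chain, C1-C4 rises to a double bond, C7-O2 rises to a double bond, N6-C1 drops to a single bond and C4-C7 drops to a single bond. What is new in the product is an aldehyde group at C7 and a nitrogen that bears the dimethylsilyl group, the aryl ring and C1 through three single bonds. Barriers from the reactant at its lowest located minimum, in electronic energy, in the gas phase, on geometries optimised at B3LYP-D3(BJ)/def2-SVP. This step's barrier reads 5.9 kcal/mol at B3LYP-D3(BJ)/def2-SVP and 7.2 kcal/mol at B3LYP-D3(BJ)/def2-TZVP, a move by +1.3 kcal/mol. In its class, 46 steps computed alike, the same change comes to +1.1 kcal/mol in the median and to between +0.7 kcal/mol and +2.3 kcal/mol in eight of ten: this step lies inside that span. In eight of ten or more of these steps the class's median, added to the barrier at B3LYP-D3(BJ)/def2-SVP, gave the barrier at B3LYP-D3(BJ)/def2-TZVP to within 1.2 kcal/mol: on a next step of the class computed alike allow for that much. For this step the sum is 7.0 kcal/mol and the barrier at B3LYP-D3(BJ)/def2-TZVP 7.2 kcal/mol: 0.2 kcal/mol apart, within the allowance; without the median added the miss is 1.3 kcal/mol; this step is one of the 46 steps counted.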